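How high is the barrier for `C[C:1](=O)[O:8]/[C:4](C)=[CH:6]\[C:9](c1ncco1)=[O:7]>>C[C:1](=O)[O:7]/[C:9](c1ncco1)=[CH:6]\[C:4](C)=[O:8]`, and how far does that number differ from level to level?

Begin with the bonds that have to change. O7-C1 forms and O8-C1 breaks. C9-C6 rises to a double bond, and so does C4-O8. O7-C9 drops to a single bond, and so does C6-C4. Now read the left side of the drawing: the acyl carbon C1 is bonded to O8, and O8 is bonded to C4, which carries a methyl group and a double bond to C6. C6 holds one hydrogen and is joined to C9, which is a carbonyl carbon bearing the five-membered ring. On the right side, C1 is bonded to O7, C9 carries the double bond to C6, and C4 is the carbonyl carbon. The chain from O7 through C9, C6 and C4 to O8 stays connected on both sides. The step drawn here, read from left to right, is a 1,5-shift of an acyl group between the two oxygens of an enol ester of a 1,3-dicarbonyl compound.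

The saddle point and the minima on both sides were optimised at B3LYP-D3(BJ)/def2-SVP, and every other level is a single point on those geometries. That leaves three questions open. How high is the saddle point? How do the two sides of the step stand against each other? How far does each single point stand from the geometry's own level?

Barriers are counted from the reactant at its lowest located minimum; unless something else is named they are given in electronic energy, in the gas phase, at B3LYP-D3(BJ)/def2-SVP. For the step as drawn, the calculation gives a barrier of 13.5 kcal/mol in electronic energy above the reactant at its lowest located minimum at B3LYP-D3(BJ)/def2-SVP in the gas phase. Take the single points in turn, the two that share the basis set of the optimisation and then the one with another basis set. Next comes a barrier of 13.5 kcal/mol in electronic energy above the reactant at its lowest located minimum at PBE0-D3(BJ)/def2-SVP//B3LYP-D3(BJ)/def2-SVP in the gas phase. After that stands a barrier of 16.4 kcal/mol in electronic energy above the reactant at its lowest located minimum at ωB97X-D/def2-SVP//B3LYP-D3(BJ)/def2-SVP in the gas phase. The last single point brings a barrier of 17.4 kcal/mol in electronic energy above the reactant at its lowest located minimum at M06-2X/6-311+G(d,p)//B3LYP-D3(BJ)/def2-SVP in the gas phase.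

Now the two ends of the step. The optimised structures have a reaction energy in electronic energy between the separate, relaxed molecules of the two sides at B3LYP-D3(BJ)/def2-SVP in the gas phase that comes to 0.6 kcal/mol. The single points bring a reaction energy in electronic energy between the separate, relaxed molecules of the two sides at PBE0-D3(BJ)/def2-SVP//B3LYP-D3(BJ)/def2-SVP in the gas phase that comes to 0.7 kcal/mol and a reaction energy in electronic energy between the separate, relaxed molecules of the two sides at ωB97X-D/def2-SVP//B3LYP-D3(BJ)/def2-SVP in the gas phase that comes to 0.9 kcal/mol. The last of them brings a reaction energy in electronic energy between the separate, relaxed molecules of the two sides at M06-2X/6-311+G(d,p)//B3LYP-D3(BJ)/def2-SVP in the gas phase that comes to 0.7 kcal/mol.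

That leaves the distance of each single point from the geometry's own level, in the same order. Set against B3LYP-D3(BJ)/def2-SVP, PBE0-D3(BJ)/def2-SVP//B3LYP-D3(BJ)/def2-SVP moves the barrier, counted from the reactant at its lowest located minimum, by 0.1 kcal/mol, which counts as about the same, both in electronic energy in the gas phase. For the next single point, set against B3LYP-D3(BJ)/def2-SVP, ωB97X-D/def2-SVP//B3LYP-D3(BJ)/def2-SVP raises the barrier, counted from the reactant at its lowest located minimum, by 3.0 kcal/mol, both in electronic energy in the gas phase. And for the last one, set against B3LYP-D3(BJ)/def2-SVP, M06-2X/6-311+G(d,p)//B3LYP-D3(BJ)/def2-SVP raises the barrier, counted from the reactant at its lowest located minimum, by 4.0 kcal/mol, both in electronic energy in the gas phase.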